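`C[C:7]1=[CH:1][C:4](=O)[C@@:2]1(C)Cc1ccccc1`

C2 carries a methyl group and a benzyl group and bears no hydrogen. C4, bonded to C2, carries the carbonyl oxygen. C1 carries one hydrogen, and C7 carries a second methyl group. The double bond of the starting structure joins C7 to C1. These four carbons make up one ring. The ring is four-membered. The two starting structures, `C[C:7]1=[CH:1][C:4](=O)[C@@:2]1(C)Cc1ccccc1` and `C[C:7]1=[CH:1][C:4](=O)[C@:2]1(C)Cc1ccccc1`, are mirror images with opposite handedness at C2. The hand drawn is arbitrary, as either enantiomer can take either ring-opening path.

Which bonds change? The list is the same on both paths, and `C[C:7]1=[CH:1][C:4](=O)[C@@:2]1(C)Cc1ccccc1>>C/[C:7]([CH:1]=[C:4]=O)=[C:2](\C)Cc1ccccc1` writes it out for one of them. C4-C2 breaks. C4-C1 rises to a double bond, C7-C2 rises to a double bond, and C1-C7 drops to a single bond. C1, C4 and the oxygen end up as a ketene unit.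

Where, then, do the paths part? They part in the arrangement around the double bond between C7 and C2. The Z-alkene path ends in `C/[C:7]([CH:1]=[C:4]=O)=[C:2](\C)Cc1ccccc1`, with the benzyl group on C2 cis to C1 and the methyl group on C2 trans to it. The E-alkene path ends in `C/[C:7]([CH:1]=[C:4]=O)=[C:2](/C)Cc1ccccc1`, with the methyl group on C2 cis to C1 and the benzyl group trans to it.

What would one expect from the structures alone? The forecaster reasoned that the opening would be conrotatory. It reasoned that the two paths would then differ only in which group on C2 swings inward toward the ketene arm. The methyl group would swing inward on the E-alkene path, and the benzyl group would swing inward on the Z-alkene path. The forecaster judged that the electronic part of any preference should be small for two saturated alkyl groups. An inward turn should push a group toward the bending ketene unit and, the forecaster mistakenly thought, toward the hydrogen on C1, which in fact points outward on the far side of the ring. That turn should cost a benzyl group more than a methyl group, with a phenyl ring to accommodate near the ketene. The forecaster expected that the E-alkene path would have the lower barrier.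

The level is ωB97M-V/def2-TZVP//B3LYP-D3(BJ)/def2-SVP in the gas phase and the energies are given in electronic energy, unless something else is named; a barrier is counted from the reactant at its lowest located minimum. As to the two barriers, the blind forecast that the E-alkene path would have the lower barrier does not hold: the barrier in electronic energy above the reactant at its lowest located minimum at ωB97M-V/def2-TZVP//B3LYP-D3(BJ)/def2-SVP in the gas phase on the E-alkene path, 32.4 kcal/mol, and that on the Z-alkene path, 32.8 kcal/mol, are about the same.

What separates the two barriers? In the calculation, the barrier in electronic energy above the reactant at its lowest located minimum at ωB97M-V/def2-TZVP//B3LYP-D3(BJ)/def2-SVP in the gas phase of the Z-alkene path and that of the E-alkene path lie 0.4 kcal/mol apart, which counts as about the same. The E-alkene path and the Z-alkene path lie too close to name a winner.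

What do the two saddle points look like? By bond order is meant the Wiberg bond order in the IAO basis, by charge the IAO charge, at B3LYP-D3(BJ)/def2-SVP. As for the position along each path, the transition state is central in both paths. Turning to the bond that breaks on both paths and to its two carbons, the two paths are about the same in the share of its change in bond order that C4-C2 has made, the charge on C4 and the charge on C2, all at the transition state.

What of the far end of each path, the two ketene products? For these, the reaction energy in electronic energy between the separate, relaxed molecules of the two sides at ωB97M-V/def2-TZVP//B3LYP-D3(BJ)/def2-SVP in the gas phase on the E-alkene path, 4.7 kcal/mol, and that on the Z-alkene path, 3.9 kcal/mol, are about the same.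

One question remains: what do the barriers come to at the level used for the geometries? The barrier in electronic energy above the reactant at its lowest located minimum at B3LYP-D3(BJ)/def2-SVP in the gas phase on the E-alkene path, 29.0 kcal/mol, and that on the Z-alkene path, 29.6 kcal/mol, are about the same.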